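Look at the drawing, and ask what sits on the reacting atoms: `O=[N+]([O-])c1ccc([N:4]=[N+:6]=[N-:9])cc1.C1[CH:7]=[CH:3]1>>O=[N+]([O-])c1ccc([N:4]2[N:6]=[N:9][C@H:3]3C[C@@H:7]23)cc1`. The step drawn here, read from left to right, is a 1,3-dipolar cycloaddition of an azide to an alkene.

Take the azide. What is it? A benzene ring with two substituents in para position: a nitro group and a chain of three nitrogens. N4 is the nitrogen bonded to the ring carbon, so the aryl group sits directly on one reacting end. N6 is the central nitrogen and carries a formal plus charge. N9 is the terminal nitrogen, carries a formal minus charge and bears no substituent. The nitro group stands on the ring carbon para to N4, with formal charges of its own, and none of its atoms is a reacting atom.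

And the other molecule? Cyclopropene, a ring of three carbons. C3 and C7 are its two alkene carbons, joined by a double bond, and each bears one hydrogen. The third ring carbon is a methylene carbon without a label, bonded to both C3 and C7, so that group is the one neighbour the two alkene carbons share.

Which bonds change? The two ends of the azide chain meet the two alkene carbons: N4-C7 forms and N9-C3 forms, so two new bonds join the molecules. N4-N6 drops to a single bond. C7-C3 drops to a single bond. N9-N6 is drawn as a double bond on both sides of the arrow.

What is new in the product? A ring of N4, N6, N9, C3 and C7, fused to the three-membered ring along C3-C7. N4 now bears the aryl group, N6 and C7, N9 bears N6 and C3, and the formal charges of the azide chain are gone.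

In this class two molecules meet at the saddle point; level, geometries and harmonic frequencies: B3LYP-D3(BJ)/def2-SVP; ideal gases, 298.15 K, 1 atm each; barriers count from the separated molecules. A Gibbs free energy of activation adds to the electronic barrier the changes in zero-point energy, thermal enthalpy and, times minus the temperature, entropy. 8.1 kcal/mol in electronic energy, 19.9 kcal/mol in free energy: a correction of +11.8 kcal/mol. The entropy term alone comes to +11.4 kcal/mol: at the saddle point two molecules move as one unit, and free motion has turned into vibration. Four in five of 470 counted reactions of the class show a correction from +12.9 kcal/mol to +15.1 kcal/mol, median +13.9 kcal/mol; here it lies under that range. What to try on a further reaction of the class: add 13.9 kcal/mol, allow a margin of 1.2 kcal/mol; at least four cases in five stayed inside that. Here: 22.0 kcal/mol by the sum, 19.9 kcal/mol by the calculation: 2.1 kcal/mol apart, outside the margin.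

How often such an estimate holds was counted on some computed cases of the class; for further cases it may hold less often.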